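Let us start with what stands on the board, `OC[c:1]1[cH:2][cH:3][cH:11][c:8]([O:7][CH2:5][CH:12]=[CH2:6])[cH:9]1`. The ring is a benzene ring of six carbons. C8 carries the ether oxygen O7, and O7 is tied to the allyl chain C5, C12, C6, with the terminal double bond between C12 and C6. C1 carries the hydroxymethyl group. C9 lies between C8 and C1, and it bears one hydrogen. On the other side of C8 we have C11, then C3 and C2, each with a hydrogen.

Now the product, `OC[C:1]1=[CH:2][CH:3]=[CH:11][C:8](=[O:7])[C@@H:9]1[CH2:6][CH:12]=[CH2:5]`. C9-C6 forms and O7-C5 breaks, both in the same step. C8-O7 rises to a double bond, so the ether oxygen ends as a ketone oxygen. C5-C12 rises to a double bond, and C12-C6 drops to a single bond, so the allyl chain has turned end for end. C9 now has four single bonds and is a stereocentre, next to the carbon with the hydroxymethyl group. At the saddle point the reacting atoms take a chair shape.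

How high is the climb to that saddle point, and where does the product lie against the reactant? And how do these values differ from one level to another? Before any value, our convention: energies are given in electronic energy at B3LYP-D3(BJ)/def2-SVP in the gas phase, unless something else is named, and a barrier is counted from the reactant at its lowest located minimum. For the geometry's own level we write down a 33.7 kcal/mol barrier in electronic energy above the reactant at its lowest located minimum at B3LYP-D3(BJ)/def2-SVP in the gas phase. The product side comes with a reaction energy of 8.9 kcal/mol in electronic energy between the separate, relaxed molecules of the two sides at B3LYP-D3(BJ)/def2-SVP in the gas phase.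

We keep the name of the method and change the basis set: set against B3LYP-D3(BJ)/def2-SVP, B3LYP-D3(BJ)/def2-TZVP//B3LYP-D3(BJ)/def2-SVP lowers the barrier, counted from the reactant at its lowest located minimum, by 2.1 kcal/mol, both in electronic energy in the gas phase. The product side here shows a reaction energy of 8.4 kcal/mol in electronic energy between the separate, relaxed molecules of the two sides at B3LYP-D3(BJ)/def2-TZVP//B3LYP-D3(BJ)/def2-SVP in the gas phase. Next in our row, set against B3LYP-D3(BJ)/def2-SVP, PBE0-D3(BJ)/def2-SVP//B3LYP-D3(BJ)/def2-SVP raises the barrier, counted from the reactant at its lowest located minimum, by 3.2 kcal/mol, both in electronic energy in the gas phase. Then, set against B3LYP-D3(BJ)/def2-SVP, ωB97X-D/def2-SVP//B3LYP-D3(BJ)/def2-SVP raises the barrier, counted from the reactant at its lowest located minimum, by 7.8 kcal/mol, both in electronic energy in the gas phase. And for the remaining one, set against B3LYP-D3(BJ)/def2-SVP, M06-2X/6-31G(d)//B3LYP-D3(BJ)/def2-SVP raises the barrier, counted from the reactant at its lowest located minimum, by 7.4 kcal/mol, both in electronic energy in the gas phase. To have them side by side on the board: with the saddle point and the minima on both sides kept as optimised at B3LYP-D3(BJ)/def2-SVP, the barrier in electronic energy above the reactant at its lowest located minimum in the gas phase comes to 33.7 kcal/mol at B3LYP-D3(BJ)/def2-SVP, 31.5 kcal/mol at B3LYP-D3(BJ)/def2-TZVP, 41.1 kcal/mol at M06-2X/6-31G(d), 36.9 kcal/mol at PBE0-D3(BJ)/def2-SVP and 41.4 kcal/mol at ωB97X-D/def2-SVP.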